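`CC(C)/[CH:3]=[CH:6]/[CH2:4][N+:2](C)(C)[O-:1]`

An isopropyl group sits on C3, one end of the alkene, in the reaction as drawn: `CC(C)/[CH:3]=[CH:6]/[CH2:4][N+:2](C)(C)[O-:1]>>CC(C)[C@H:3]([CH:6]=[CH2:4])[O:1][N:2](C)C`. The step drawn here, read from left to right, is a [2,3]-Meisenheimer rearrangement of an allylic amine oxide. In the reactant, C3 also bears one hydrogen and is double-bonded to C6, which bears one hydrogen as well; the two carbon chains on this double bond are drawn trans. C6 is joined to the methylene carbon C4, and C4 is attached to the positively charged nitrogen N2. Besides C4, N2 carries two methyl groups and O1, and O1 bears a formal negative charge. In the step, C3-O1 forms and C4-N2 breaks. C3-C6 drops to a single bond, and C6-C4 rises to a double bond. The product carries no formal charges. Its C3 is a stereocentre, drawn as a single enantiomer, and bears the isopropyl group, one hydrogen, O1 and a vinyl group made up of C6 and a terminal methylene C4. N2 now bears O1 and the two methyl groups. The geometries come from B3LYP-D3(BJ)/def2-SVP; the barriers, electronic energies in the gas phase, count from the reactant at its lowest located minimum. Between B3LYP/def2-SVP and B3LYP-D3(BJ)/def2-SVP this step's barrier moves by -1.6 kcal/mol: from 11.5 kcal/mol to 9.9 kcal/mol. In its class, 91 steps computed alike, the same change comes to -0.5 kcal/mol in the median and to between -1.2 kcal/mol and +0.2 kcal/mol in eight of ten: this step lies under the lower end of that span. A small median move, -0.5 kcal/mol: the allowance is what to mind; take what B3LYP/def2-SVP gives for the barrier of a next step computed alike, add the class's median, and the result estimates the B3LYP-D3(BJ)/def2-SVP barrier within an allowance of 0.7 kcal/mol: in eight of ten cases or more a counted step stayed within the allowance. 1.6 kcal/mol is this step's miss with nothing added, 1.1 kcal/mol its miss with the median added (11.5 kcal/mol gives 11.0 kcal/mol, against 9.9 kcal/mol at B3LYP-D3(BJ)/def2-SVP); the second is outside the allowance. This step is one of the 91 steps counted. B3LYP-D3(BJ)/def2-SVP puts this step's barrier too low: on the same geometries ωB97M-V/def2-TZVP gives 21.2 kcal/mol.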